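`O=c1o[cH:7][c:6](C(F)(F)F)[cH:3][cH:5]1.CO[C:4]#[CH:1]>>CO[C:4]1=[CH:1][C@@H:7]2OC(=O)[C@H:5]1[CH:3]=[C:6]2C(F)(F)F`

`O=c1o[cH:7][c:6](C(F)(F)F)[cH:3][cH:5]1.O=[N+]([O-])c1ccc([C:4]#[CH:1])cc1>>O=C1O[C@H:7]2[C:6](C(F)(F)F)=[CH:3][C@@H:5]1[C:4](c1ccc([N+](=O)[O-])cc1)=[CH:1]2`

Each of the two reactions drawn here, read from left to right, is a Diels-Alder reaction of a 2-pyrone with an alkyne.

Same in both: the pyrone, a six-membered ring of five carbons and one oxygen, with a carbonyl carbon bonded to the ring oxygen. In ring order from that oxygen come C7, C6, C3, C5, then the carbonyl carbon. C6 carries the trifluoromethyl group; C7, C3 and C5 each carry a hydrogen. The diene runs over C7, C6, C3 and C5. The alkyne in both has a terminal triple bond, C4-C1, with a hydrogen on C1.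

In both reactions two bonds form, C5-C4 and C7-C1, and no bond is drawn as breaking. C3-C6 rises to a double bond. C5-C3 and C6-C7 each drop to a single bond. C4-C1, triple in the alkyne, stands double in the product.

The one group that changes sits on C4, an atom that gains a bond. In the methoxy member, C4 carries an oxygen with a methyl group on it. In the 4-nitrophenyl member, C4 carries a benzene ring, with the nitro group at the ring position opposite C4.

Each product is a bicyclic lactone. C5 and C7 are the bridgeheads, joined by three bridges: C4 and C1, C3 and C6, and the ester unit kept from the pyrone. The varied group stays on C4, next to bridgehead C5.

At 1.0 kcal/mol or less a gap counts as too close to call; the zero of both barriers is the separated molecules; both kinds of energy are computed on one set of geometries, optimised at B3LYP-D3(BJ)/def2-SVP, with the harmonic frequencies from there; the numbers compared are barriers at B3LYP-D3(BJ)/def2-SVP in the gas phase; a free energy here means 298.15 K and an ideal gas at 1 atm for every molecule; at the saddle point the two molecules move as one: of two molecules' translation and rotation only one molecule's is left, and the free energy counts that loss where the electronic energy does not.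

The methoxy member comes to a barrier of 14.8 kcal/mol in electronic energy, the 4-nitrophenyl member to one of 15.9 kcal/mol: the methoxy member has the lower barrier, by 1.1 kcal/mol.

In free energy, the methoxy member has a barrier of 27.2 kcal/mol and the 4-nitrophenyl member one of 28.2 kcal/mol: the two lie 1.0 kcal/mol apart, too close to call.

From electronic energy to free energy the methoxy member's barrier moves by +12.4 kcal/mol and the 4-nitrophenyl member's by +12.3 kcal/mol; the gap, the 4-nitrophenyl member's barrier less the methoxy member's, goes from +1.1 kcal/mol to +1.0 kcal/mol: a move of 0.1 kcal/mol.

Among 533 counted pairs that 315 reactions of the class form, the median size of a barrier's move is 13.3 kcal/mol, that of a gap's move 0.6 kcal/mol; 1.9 kcal/mol or less is the move of eight gaps in ten; the order that is called in electronic energy, in 344 pairs, stands in free energy in 265, is turned round in 4 and is too close to call in 75; the count takes in this pair too.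

Should a further pair of this class come up, the gap in free energy is usually found within 1.9 kcal/mol of the gap in electronic energy; against a gap's 0.6 kcal/mol, a barrier's own median move is 13.3 kcal/mol: twice as much or more; what is counted is what the change of the kind of energy does to a pair's gap, not the error of the harmonic treatment.

With 0.1 kcal/mol, the move of this pair's gap lies within the allowance of 1.9 kcal/mol; the pair's order, called in electronic energy, comes too close to call in free energy.

How often such an estimate holds was counted on some computed cases of the class; for further cases it may hold less often.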